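Two bonds have to be made in `c1c(C(Nc2nc3nc(N)[nH]cc-3n2)=O)ccc(-[c:2]2[n:7][n:1][c:8](C)[n:4][n:6]2)c1.[CH:10]1CC[CH:3]=1>>[N:1]1=[N:7][C@@:2]2(c3ccc(C(Nc4nc5-c(n4)nc([nH]c5)N)=O)cc3)[C@H:3]3[C@H:10](CC3)[C@:8]1(C)[N:4]=[N:6]2`, C2-C3 and C8-C10, and no bond is drawn as broken. In kind, the step is a cycloaddition of an alkene to a tetrazine, as far as the bicycle that still holds nitrogen. The rest of the change lies in bonds that stay in place. C3-C10 falls to a single bond. N6-C2, C2-N7, C8-N4 and C8-N1 each drop to a single bond, while N4-N6 and N7-N1 each rise to a double bond.

The central ring of the substrate has six atoms, four of them nitrogen. C2 bears a benzene ring that carries an amide, and C8 bears a methyl group. The cyclobutene has a four-membered ring, and its alkene carbons, C3 and C10, each carry one hydrogen. In the product, C2 and C8 are linked by three bridges: N6 and N4, N7 and N1, and C3 and C10. The source of energies and structures is the neural network potential OrbMol v2. The potential stands in for ωB97M-V/def2-TZVPD. A small network taught on like steps at the potential's target DFT level corrected both geometries and energies.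

The two ring carbons that take up new bonds thus differ in their substituents. Do the two new bonds have the same length at the saddle point, and how do those lengths stand beside the finished bonds? C2-C3 at the saddle point, 2.18 Å, is longer than C8-C10, 2.11 Å. Next to these stand C2-C3 measuring 1.55 Å at the path's end and C8-C10 measuring 1.54 Å at the end of the path.

For what comes next, GFN2-xTB yielded the Wiberg bond orders and the charges. How much bonding do the new links carry at the saddle point, and what has become of the old bonds? The new links show a bond order of 0.28 for C2-C3 at the saddle and a bond order of 0.32 for C8-C10. The alkene has a bond order of 1.52 for C3-C10. The ring bonds at C2 carry a bond order of 1.24 for N6-C2 and a bond order of 1.23 for C2-N7. Those at C8 carry a bond order of 1.23 for C8-N4 and a bond order of 1.22 for C8-N1. The two nitrogen-nitrogen bonds carry a bond order of 1.54 for N4-N6 and a bond order of 1.55 for N7-N1.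

Which partner gives up electrons? The cyclobutene has given up electron density at the saddle point, and the substrate has taken up electron density at the saddle point.

How high is the barrier, and where does the step end? For these questions, counting starts at the separated molecules, in gas-phase electronic energy. The computation shows a 9.6 kcal/mol barrier. The step comes out with a -29.1 kcal/mol reaction energy between the separate, relaxed molecules of both sides. A single initial conformer underlies the barrier.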